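Notes on one step, for later. The ring nitrogen of `O=[N+]([O-])c1ccc(N2[CH2:4][CH:9]=[CH:2][CH2:5]2)cc1` carries a benzene ring with a nitro group on the carbon opposite the nitrogen. That nitrogen sits in a five-membered ring. Its two neighbours in the ring are C4 and C5, both saturated carbons, and each of them is joined on its other side to one end of the double bond C9-C2. So the hydrogens that react, H4 on C4 and H5 on C5, stand on the two carbons flanking the nitrogen.

The step as drawn: `O=[N+]([O-])c1ccc(N2[CH2:4][CH:9]=[CH:2][CH2:5]2)cc1>>O=[N+]([O-])c1ccc(-n2[cH:4][cH:9][cH:2][cH:5]2)cc1.[H][H]`.

The step drawn here, read from left to right, is a loss of dihydrogen from a five-membered ring (a 1,4-elimination across the ring).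

Bonds to keep track of: H4-H5 forms, while H4-C4 and C5-H5 break. For these notes, by bond order is meant the Wiberg bond order in the IAO basis, by charge the IAO charge, at B3LYP-D3(BJ)/def2-SVP.

From the structures one would expect the cost to come from two strong carbon-hydrogen bonds breaking at once. The forecaster judged that the new ring should pay back only part of that cost. At the transition state C5-H5 should be strongly stretched, and H4-H5 should still be stretched beyond free dihydrogen. The forecaster reasoned that H4-H5 should form late. It concluded that C5-H5 should be further along than H4-H5 at the transition state.

Now the optimised saddle point. It has lengths of 1.10 Å for H4-H5 and 1.50 Å for H4-C4 and 1.50 Å for C5-H5 at the transition state.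

The forecast of 1.04 Å for H4-H5 came out 0.06 Å too short, which counts as a hit.

The forecast of 1.46 Å for C5-H5 came out 0.04 Å too short, which counts as a hit.

For comparison, the reactant has H4-C4 at 1.11 Å at the reactant end of the path and C5-H5 at 1.11 Å. The departing dihydrogen ends with H4-H5 at 0.76 Å at the product end of the path.

How far has each bond come? H4-H5 stands at 40% of its change in bond order at the transition state, and H4-C4 stands at 48% of its change in bond order. Likewise, C5-H5 stands at 48% of its change in bond order.

The blind forecast that C5-H5 would be further along than H4-H5 at the transition state has the numbers leaning in its favour: the bond orders put C5-H5 ahead, though the lead is not wide enough on every measure for a firm call.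

Across the path, along the path C5-H5 and H4-C4 change together, and along the path C5-H5 and H4-H5 change together. The three forming and breaking bonds have made 45% of their change in bond order on average at the transition state, and this is a central transition state. On the overall shape, the path has a single stage.

The ring bonds need a look too: the saddle point has a bond order of 1.22 for C4-C9 at the transition state, a bond order of 1.22 for C2-C5 and a bond order of 1.66 for C9-C2.

What happens to the charge on the two departing hydrogens? The reactant has H4 with a charge of 0.13 e at the reactant end of the path and H5 with a charge of 0.13 e. The saddle point has H4 with a charge of -0.01 e at the transition state and H5 with a charge of -0.01 e.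

What moves in the crossing itself? The saddle point has a single imaginary frequency of 1686i cm-1. H4-H5 makes up 57% of the stretching of the three forming and breaking bonds in the imaginary mode.

Now the height. From here on, what follows is electronic energy at PBE0-D3(BJ)/def2-TZVP on geometries from B3LYP-D3(BJ)/def2-SVP in the gas phase wherever nothing else is named, with each barrier counted from the minimum at the reactant end of the path.

The calculation gives a 56.3 kcal/mol barrier in electronic energy above the minimum at the reactant end of the path at PBE0-D3(BJ)/def2-TZVP//B3LYP-D3(BJ)/def2-SVP in the gas phase.

The blind forecast of 42.0 kcal/mol for the barrier in electronic energy above the minimum at the reactant end of the path at PBE0-D3(BJ)/def2-TZVP//B3LYP-D3(BJ)/def2-SVP in the gas phase came out 14.3 kcal/mol too low.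

Worth keeping beside that figure: on the geometries optimised at B3LYP-D3(BJ)/def2-SVP, the saddle point's and those of the minima on both sides, the barrier in electronic energy above the minimum at the reactant end of the path in the gas phase comes to 57.3 kcal/mol at B3LYP-D3(BJ)/def2-SVP, 59.6 kcal/mol at B3LYP-D3(BJ)/6-31G(d), 57.4 kcal/mol at B3LYP-D3(BJ)/def2-TZVP, 60.1 kcal/mol at M06-2X/6-311+G(d,p) and 56.3 kcal/mol at PBE0-D3(BJ)/def2-TZVP.

A continuum solvent is the other thing to check. Going from the gas phase to the SMD (solvation model based on density) continuum model of acetonitrile at B3LYP-D3(BJ)/def2-SVP, in electronic energy, moves the barrier, counted from the reactant at its lowest located minimum, by 0.9 kcal/mol, which counts as about the same.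

Where does the step end? The path closes with a 14.9 kcal/mol reaction energy in electronic energy between the minima at the two ends of the path at PBE0-D3(BJ)/def2-TZVP//B3LYP-D3(BJ)/def2-SVP in the gas phase.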